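Here is the reaction as drawn, and I want you to read the groups at its reacting atoms straight off it: `CCOC(=O)/[CH:7]=[CH:4]/[CH:5]=[CH:9]/COC[CH:1]=[CH2:2]>>CCOC(=O)[C@@H:7]1[CH2:2][C@H:1]2COC[C@@H:9]2[CH:5]=[CH:4]1`. As drawn, from left to right, this step is an intramolecular Diels-Alder reaction.

What sits on the four carbons of the diene? Walk along the chain and you meet C7, C4, C5 and C9, with double bonds at C4-C7 and C9-C5. C7 carries the ethyl ester group, joined through its carbonyl carbon, and one hydrogen. C4 and C5 each carry one hydrogen. C9, at the other end, carries one hydrogen and the tether.

And the tether? From C9 it runs through a methylene group, an ether oxygen and a second methylene group to C1. C1 bears one hydrogen and is double-bonded to C2, a methylene end. The reactant is one open chain, and you can see that it holds a diene and an alkene, linked by three atoms.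

Which bonds change? Two bonds form: C9-C1, between the two carbons that carry the tether, and C7-C2, between the ester-bearing carbon and the methylene end. C9-C5 drops to a single bond, C4-C7 drops to a single bond, and C1-C2 drops to a single bond. C5-C4 rises to a double bond.

What is new in the product, `CCOC(=O)[C@H:7]1[CH:4]=[CH:5][C@H:9]2COC[C@@H:1]2[CH2:2]1`? You now have a six-membered carbon ring of C7, C2, C1, C9, C5 and C4, with its one double bond at C5-C4. Fused to it at C1 and C9 is a five-membered ring that holds the ether oxygen and both tether methylene groups. C7, C1 and C9 are now stereocentres, each bearing one hydrogen, and the ester group stays on C7.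

Barriers from the reactant at its lowest located minimum, in electronic energy, in the gas phase, on geometries optimised at B3LYP-D3(BJ)/def2-SVP. This step's barrier is 21.2 kcal/mol at B3LYP-D3(BJ)/def2-SVP and 25.6 kcal/mol at ωB97M-V/def2-TZVP: it moves by +4.4 kcal/mol. That move has a median of +5.0 kcal/mol in its class (329 steps computed alike) and runs from +4.1 kcal/mol to +6.1 kcal/mol in eight of ten: this step lies inside that span. A next step of this class computed alike: its barrier at B3LYP-D3(BJ)/def2-SVP plus the class's median, give or take 1.1 kcal/mol, is what to expect at ωB97M-V/def2-TZVP: it held in eight of ten or more of these steps. For this step too the sum came within the allowance: 26.2 kcal/mol, 0.6 kcal/mol from its barrier at ωB97M-V/def2-TZVP.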